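As drawn in `c1cc([C:3](COC/[CH:1]=[CH:4]/[CH:6]=[CH2:8])=[CH2:7])co1>>c1cc([C@@:3]23COC[C@H:1]2[CH:4]=[CH:6][CH2:8][CH2:7]3)co1`, C3 carries a furan ring, a doubly bonded methylene carbon C7, and a methylene group that leads through the ether oxygen and a second methylene group to C1. C1 stands at one end of a chain of four carbons, C1, C4, C6 and C8, with double bonds between C1 and C4 and between C6 and C8, and C8 is a bare methylene end. Two bonds form, C8-C7 and C1-C3. C6-C4 rises to a double bond, while C8-C6, C4-C1 and C7-C3 each drop to a single bond. The product has a six-membered carbon ring fused to a five-membered ether ring. The step drawn here, read from left to right, is an intramolecular Diels-Alder reaction. The saddle point discussed here has the trans shape, so its ring fusion is trans.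

The forecaster reasoned that neither partner was activated and that no strong polarization would lower the barrier. It thought that the short three-atom tether would constrain the approach. The forecaster argued that a trans fusion would stretch the tether across the forming ring more than the cis alternative would. The barrier was expected to sit above that of a simple unactivated cycloaddition. The forecaster reasoned that turning two pi bonds into two sigma bonds would release much energy. It expected part of that gain to be offset by lost conjugation between the furan ring and the alkene, by the trans-fused bicycle and by the quaternary carbon.

The level is ωB97M-V/def2-TZVP//B3LYP-D3(BJ)/def2-SVP in the gas phase and the energies are given in electronic energy, unless something else is named; a barrier is counted from the reactant at its lowest located minimum. The calculation gives a barrier in electronic energy above the reactant at its lowest located minimum at ωB97M-V/def2-TZVP//B3LYP-D3(BJ)/def2-SVP in the gas phase that comes to 25.6 kcal/mol. The blind forecast of 31.0 kcal/mol for the barrier in electronic energy above the reactant at its lowest located minimum at ωB97M-V/def2-TZVP//B3LYP-D3(BJ)/def2-SVP in the gas phase lies 5.4 kcal/mol over the calculated value.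

The count can start elsewhere, and another starting point yields a barrier in electronic energy above the minimum at the reactant end of the path at ωB97M-V/def2-TZVP//B3LYP-D3(BJ)/def2-SVP in the gas phase that comes to 23.1 kcal/mol.

The same geometries can also be carried to other levels, and the barrier in electronic energy above the reactant at its lowest located minimum in the gas phase, always with the saddle point and the minima on both sides as optimised at B3LYP-D3(BJ)/def2-SVP, comes to 20.7 kcal/mol at B3LYP-D3(BJ)/def2-SVP, 23.9 kcal/mol at M06-2X/6-311+G(d,p), 24.2 kcal/mol at ωB97X-D/def2-SVP, 27.3 kcal/mol at ωB97X-D/def2-TZVP and 25.6 kcal/mol at ωB97M-V/def2-TZVP. Against the geometry's own level, going from B3LYP-D3(BJ)/def2-SVP to M06-2X/6-311+G(d,p)//B3LYP-D3(BJ)/def2-SVP, in electronic energy in the gas phase, raises the barrier, counted from the reactant at its lowest located minimum, by 3.2 kcal/mol. Likewise, going from B3LYP-D3(BJ)/def2-SVP to ωB97X-D/def2-SVP//B3LYP-D3(BJ)/def2-SVP, in electronic energy in the gas phase, raises the barrier, counted from the reactant at its lowest located minimum, by 3.5 kcal/mol. In the third comparison, going from B3LYP-D3(BJ)/def2-SVP to ωB97X-D/def2-TZVP//B3LYP-D3(BJ)/def2-SVP, in electronic energy in the gas phase, raises the barrier, counted from the reactant at its lowest located minimum, by 6.6 kcal/mol.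

The path closes with a -32.1 kcal/mol reaction energy in electronic energy between the minima at the two ends of the path at ωB97M-V/def2-TZVP//B3LYP-D3(BJ)/def2-SVP in the gas phase. It also carries a -27.5 kcal/mol reaction energy in electronic energy between the minima at the two ends of the path at B3LYP-D3(BJ)/def2-SVP in the gas phase. The two sides show a -30.5 kcal/mol reaction energy in electronic energy between the separate, relaxed molecules of the two sides at ωB97M-V/def2-TZVP//B3LYP-D3(BJ)/def2-SVP in the gas phase. The blind forecast of -31.0 kcal/mol for the reaction energy in electronic energy between the separate, relaxed molecules of the two sides at ωB97M-V/def2-TZVP//B3LYP-D3(BJ)/def2-SVP in the gas phase lies 0.5 kcal/mol under the calculated value and counts as a hit.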